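`C/[CH:2]=[CH:4]\[CH:1]=[CH2:5].CN(C)C(=O)[CH:7]=[CH2:9]`

Before any number is quoted for this step, it has to be clear what the number belongs to. The bonds change in a ring of six atoms: C5, C1, C4 and C2 of the diene `C=C/C=C\C`, and C7 and C9 of its partner `C=CC(=O)N(C)C`. Written with labels, the step is `C/[CH:2]=[CH:4]\[CH:1]=[CH2:5].CN(C)C(=O)[CH:7]=[CH2:9]>>CN(C)C(=O)[C@@H:7]1[C@@H:2](C)[CH:4]=[CH:1][CH2:5][CH2:9]1`. C5-C9 forms and C2-C7 forms, and these two new bonds close the cyclohexene `C[C@H:2]1[CH:4]=[CH:1][CH2:5][CH2:9][C@@H:7]1C(=O)N(C)C`. Within the diene, C5-C1 drops to a single bond, C4-C2 drops to a single bond, and C1-C4 rises to a double bond. In the other partner, C9-C7 drops to a single bond. The methyl group stands on C2 and the dimethylamide group on C7, so the two substituted carbons become neighbours in the product. The saddle point is endo, with the diene s-cis.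

That is what the drawings say. How high is the barrier? A sceptic asks back: which kind of energy, counted from where, by which method, in which medium? A convention has to be fixed at the outset: what follows is electronic energy at ωB97M-V/def2-TZVP on geometries from B3LYP-D3(BJ)/def2-SVP in the gas phase wherever nothing else is named, with each barrier counted from the separated molecules. Under it the calculation finds a 22.3 kcal/mol barrier in electronic energy above the separated molecules at ωB97M-V/def2-TZVP//B3LYP-D3(BJ)/def2-SVP in the gas phase.

What has to be known next is the starting point of the count. Is there a second place from which two partners can be counted? The same saddle point also shows a 25.5 kcal/mol barrier in electronic energy above the complex of the two partners at ωB97M-V/def2-TZVP//B3LYP-D3(BJ)/def2-SVP in the gas phase. How far apart do the two zeros lie at the level of the geometries themselves? There, counted from the complex of the two partners the barrier in electronic energy at B3LYP-D3(BJ)/def2-SVP in the gas phase is 4.1 kcal/mol higher than counted from the separated molecules. Keep basis-set superposition in mind: with a double-zeta basis, partners that sit close use each other's basis functions, so the complex and the saddle point both come out a few kcal/mol too low relative to the separated molecules.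

Then the method. What do other levels make of the very same structures? Computed side by side, with the saddle point and the minima on both sides kept as optimised at B3LYP-D3(BJ)/def2-SVP, the barrier in electronic energy above the separated molecules in the gas phase comes to 15.3 kcal/mol at B3LYP-D3(BJ)/def2-SVP, 16.8 kcal/mol at PBE0-D3(BJ)/def2-TZVP, 19.5 kcal/mol at ωB97X-D/def2-SVP, 23.1 kcal/mol at ωB97X-D/def2-TZVP and 22.3 kcal/mol at ωB97M-V/def2-TZVP. Each can also be read against the geometry's own level. One such comparison: going from B3LYP-D3(BJ)/def2-SVP to PBE0-D3(BJ)/def2-TZVP//B3LYP-D3(BJ)/def2-SVP, in electronic energy in the gas phase, raises the barrier, counted from the separated molecules, by 1.5 kcal/mol. With another functional in the same basis, going from B3LYP-D3(BJ)/def2-SVP to ωB97X-D/def2-SVP//B3LYP-D3(BJ)/def2-SVP, in electronic energy in the gas phase, raises the barrier, counted from the separated molecules, by 4.2 kcal/mol. For that functional in the triple-zeta basis, going from B3LYP-D3(BJ)/def2-SVP to ωB97X-D/def2-TZVP//B3LYP-D3(BJ)/def2-SVP, in electronic energy in the gas phase, raises the barrier, counted from the separated molecules, by 7.8 kcal/mol.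

The medium remains to be asked about. What does a surrounding continuum do to the count? As for toluene, going from the gas phase to a conductor-like polarizable continuum model of toluene at B3LYP-D3(BJ)/def2-SVP, in electronic energy, moves the barrier, counted from the separated molecules, by 0.6 kcal/mol, which counts as about the same. As for acetonitrile, going from the gas phase to a conductor-like polarizable continuum model of acetonitrile at B3LYP-D3(BJ)/def2-SVP, in electronic energy, moves the barrier, counted from the separated molecules, by 1.0 kcal/mol, which counts as about the same.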